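Here is the step, and I read it from left to right: `[CH2:9]=[N+:4]=[N-:6].CC[C:8]#[C:2]C>>CC[C:8]1=[C:2](C)[N:6]=[N:4][CH2:9]1`. The forecaster reasoned that this alkyne would be unactivated, with alkyl groups alone on its two carbons. As drawn, from left to right, this step is a 1,3-dipolar cycloaddition of a diazo compound to an alkyne. Partner A is `[CH2:9]=[N+:4]=[N-:6]`, which bears N4, N6 and C9, and partner B is `C[C:2]#[C:8]CC`, which bears C2 and C8.

I read the rest off the drawing before I go on. C8 carries an ethyl group and C2 carries a methyl group. C9 is a methylene end bonded to N4, and N6 is the terminal nitrogen. Two bonds must form: C9-C8 and N6-C2. C9-N4 drops to a single bond, and C8-C2 drops from a triple to a double bond. The drawn product has a five-membered ring of C8, C2, N6, N4 and C9. I commit to that map.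

Now the forecaster's line of thought on the transition state. The forecaster reasoned that an ethyl and a methyl would differ only slightly, so the two new bonds should be fairly even. The forecaster argued that the carbon end of the dipole should engage more readily. It reasoned that C9-C8 should stand somewhat shorter than N6-C2 at the transition state.

Then the barrier. The forecaster pictured a linear alkyne that would have to bend at both carbons on the way up. It reasoned that nothing on the alkyne would ease that climb. Then the position of the saddle point. The forecaster expected a strongly exergonic step, so the transition state should come well before the midpoint of bond formation.

I set those expectations aside and go to the calculation, one question at a time. What kind of path is it? The path runs in one stage.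

Next I ask about the new carbon-carbon contact at the top of the path. The optimised saddle point has a C9-C8 distance of 2.24 Å at the transition state. The forecast of 2.22 Å for C9-C8 turned out 0.02 Å too short, which counts as a hit. The product then has a C9-C8 distance of 1.50 Å at the product end of the path.

I move to the carbon-nitrogen contact. In the calculation the saddle point holds an N6-C2 distance of 2.36 Å at the transition state. The forecast of 2.32 Å for N6-C2 turned out 0.04 Å too short, which counts as a hit. The product then has an N6-C2 distance of 1.44 Å at the product end of the path.

Distances alone give me no measure of progress, so I need a second yardstick. By bond order is meant the Wiberg bond order in the IAO basis, by charge the IAO charge, at B3LYP-D3(BJ)/def2-SVP. The saddle point shows a C9-C8 bond order of 0.31 at the transition state and an N6-C2 bond order of 0.24. C9-C8 stands at 30% of its change in bond order, and N6-C2 stands at 22% of its change in bond order. The two forming bonds have made 26% of their change in bond order on average. The blind forecast that the transition state would be early holds: the saddle point is early.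

I check the bonds inside the partners as well. At that same point I read a C9-N4 bond order of 1.32 at the transition state, a C8-C2 bond order of 2.50 and an N4-N6 bond order of 2.29.

That completes the geometry, and I commit to it. Energy comes next. Unless the sentence names something else, read every energy as free energy (harmonic, 1 atm) at M06-2X/def2-TZVP on geometries from B3LYP-D3(BJ)/def2-SVP in the gas phase and every barrier as measured from the complex of the two partners.

I begin with the orbitals of each partner. Partner A has the HOMO of partner A at -6.1 eV at B3LYP-D3(BJ)/def2-SVP and the LUMO of partner A at -1.4 eV at B3LYP-D3(BJ)/def2-SVP. Partner B has the HOMO of partner B at -6.7 eV at B3LYP-D3(BJ)/def2-SVP and the LUMO of partner B at 1.2 eV at B3LYP-D3(BJ)/def2-SVP. Across the pair, the gap from the HOMO of partner A to the LUMO of partner B at B3LYP-D3(BJ)/def2-SVP, 7.4 eV, is larger than the gap from the HOMO of partner B to the LUMO of partner A at B3LYP-D3(BJ)/def2-SVP, 5.4 eV.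

What does reshaping the two molecules cost? The electronic distortion energy of partner A at B3LYP-D3(BJ)/def2-SVP in the gas phase, 17.6 kcal/mol, is larger than that of partner B, 10.6 kcal/mol. Against that cost stands an electronic interaction energy of -12.1 kcal/mol between the two distorted partners at the transition state at B3LYP-D3(BJ)/def2-SVP in the gas phase.

Now the two ends of the path. The step comes out with a reaction energy of -36.8 kcal/mol between the minima at the two ends of the path, in free energy (harmonic, 1 atm) at M06-2X/def2-TZVP//B3LYP-D3(BJ)/def2-SVP in the gas phase.

Last comes the climb itself. Counted from the separated molecules, the calculation gives a 16.2 kcal/mol barrier above the separated molecules, in electronic energy at B3LYP-D3(BJ)/def2-SVP in the gas phase. The climb I came for is a 29.0 kcal/mol barrier above the complex of the two partners, in free energy (harmonic, 1 atm) at M06-2X/def2-TZVP//B3LYP-D3(BJ)/def2-SVP in the gas phase. The blind forecast of 26.0 kcal/mol for the barrier in free energy (harmonic, 1 atm) above the complex of the two partners at M06-2X/def2-TZVP//B3LYP-D3(BJ)/def2-SVP in the gas phase turned out 3.0 kcal/mol too low.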